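A: Read the reactant `OC/[CH:2]=[CH:6]/[CH2:9][O:5][C:4](C(F)(F)F)=[NH:3]` as drawn. C4 carries a trifluoromethyl group, an imine nitrogen N3 and the ether oxygen O5. O5 is bonded to the methylene carbon C9, C9 to the alkene carbon C6, and C6 is doubly bonded to C2. C2 bears a hydroxymethyl group, and the alkene is trans.

B: And the product?

A: `OC[C@@H:2]([NH:3][C:4](C(F)(F)F)=[O:5])[CH:6]=[CH2:9]`. N3-C2 forms and O5-C9 breaks. C4-O5 rises to a double bond, and so does C9-C6. N3-C4 drops to a single bond, as does C6-C2. The outcome is an amide on a carbon next to a vinyl group.

B: Six atoms, then: N3, C4, O5, C9, C6, C2. What shape does the saddle point take?

A: The reacting atoms form a ring of six atoms there, a chair.

B: What would one say from the structures alone?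

A: The forecaster reasoned that a pericyclic shift of this kind should have one transition state and no intermediate, so the path should run in one stage. The forecaster thought that the trifluoromethyl group would make the new carbonyl favourable, so the reaction should be downhill and the transition state should be early. It reasoned that the developing carbonyl would assist cleavage at O5-C9, and that the allyl fragment could carry partial positive charge. Breaking was therefore expected to come before making. For the barrier the forecaster assumed a neutral, uncatalysed rearrangement, with some help expected from the trifluoromethyl group.

B: Before any value, fix the conventions.

A: On energies, what follows is electronic energy at B3LYP-D3(BJ)/def2-SVP in the gas phase wherever nothing else is named, with each barrier counted from the minimum at the reactant end of the path. On bonding, by bond order is meant the Wiberg bond order in the IAO basis.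

B: Start at the reactant end. Where do nitrogen and C2 stand, and is the ether bond intact?

A: In the calculation, 4% into the stretch of the path in which the bonds change, the electronic energy at B3LYP-D3(BJ)/def2-SVP in the gas phase stands at 14.9 kcal/mol above the minimum at the reactant end of the path; N3-C2 is 2.57 Å long (bond order 0.04), O5-C9 is 1.54 Å long (0.81).

B: Now look at the same two bonds at the far end of the stretch.

A: There, 97% into that stretch the energy stands at 5.0 kcal/mol; N3-C2 is 1.59 Å long (bond order 0.86), O5-C9 is 2.49 Å long (0.03).

B: Between those two points lies the top. How high is it?

A: The path passes over a barrier in electronic energy above the minimum at the reactant end of the path at B3LYP-D3(BJ)/def2-SVP in the gas phase that comes to 28.1 kcal/mol. A single-point energy on the same geometries yields a barrier in electronic energy above the minimum at the reactant end of the path at ωB97M-V/def2-TZVP//B3LYP-D3(BJ)/def2-SVP in the gas phase that comes to 34.5 kcal/mol.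

B: And the estimate?

A: On the height, the blind forecast of 28.0 kcal/mol for the barrier in electronic energy above the minimum at the reactant end of the path at B3LYP-D3(BJ)/def2-SVP in the gas phase came out 0.1 kcal/mol too low, which counts as a hit.

B: Where on the stretch is the saddle point?

A: Computed, the transition state comes at 44% of the stretch of the path in which the bonds change. The blind forecast that the transition state would be early does not hold: judged by how far the bond changes have come, the transition state is central.

B: Which of the two sigma bonds moves at which part of the stretch?

A: For the breaking bond, O5-C9 reaches half of its change at 34% of the stretch of the path in which the bonds change. For the forming one, N3-C2 reaches half of its change at 60% of that stretch. As to the sequence, the blind forecast that O5-C9 would change before N3-C2 along the path holds: along the path N3-C2 lags behind O5-C9.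

B: Does that gap split the path?

A: The forecast that the path would run in one stage holds: along the path the bonds change in one stage.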